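The forecaster pictured a single retro-ene-like fragmentation on seeing `C[C:8](C)([NH:1][NH:3]O)[CH3:7]>>C[C-:8](C)/[NH+:1]=[N:3]\O.[CH4:7]`. It reasoned that H3 would cross from N3 to C7 while the methyl group of C7 left C8, so that methane would depart in one event.

What do the structures themselves hold? In `C[C:8](C)([CH3:7])[NH:1][NH:3]O`, C8 carries three methyl groups, and C7 is one of them. N1 joins C8 to N3, and N3 carries the hydroxyl group and H3. On the other side stand methane, `[CH4:7]`, and the fragment `C[C-:8](C)/[NH+:1]=[N:3]\O`, which has a negative formal charge on C8 and a positive formal charge on N1. C7-H3 forms; C8-C7 and N3-H3 break.

What would such a product cost? The forecaster judged that the fragment left behind would be a poorly stabilised zwitterion, with a carbanion on C8 next to a positive nitrogen. It argued that the two methyl groups remaining on C8 would donate electrons and so destabilise that carbanion. The forecaster concluded that the reaction would be very strongly uphill.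

What should the saddle point look like? The forecaster reasoned that a product lying so far above the reactant would give a transition state closely resembling that product, and that this transition state would be late. It expected C8-C7 to be almost fully broken there, since a methyl group leaving a tertiary carbon would gain nothing until the new carbon-hydrogen bond was well on its way. It also expected N3-H3 to be substantially stretched, with the hydrogen past its midpoint on the way toward C7.

How high should the climb be? The forecaster argued that a clean retro-ene path to neutral fragments would already demand heavy activation. It reasoned that separating charges would add a further penalty on top of that. It expected a barrier on the order of the reaction energy itself.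

Now the calculation, and the energies come first. The level is ωB97M-V/def2-TZVP//B3LYP-D3(BJ)/def2-SVP in the gas phase and the energies are given in electronic energy, unless something else is named; a barrier is counted from the minimum at the reactant end of the path. The step carries a reaction energy of 32.5 kcal/mol in electronic energy between the minima at the two ends of the path at ωB97M-V/def2-TZVP//B3LYP-D3(BJ)/def2-SVP in the gas phase. For the climb itself, the barrier in electronic energy above the minimum at the reactant end of the path in the gas phase, always with the saddle point and the minima on both sides as optimised at B3LYP-D3(BJ)/def2-SVP, comes to 66.6 kcal/mol at B3LYP-D3(BJ)/def2-SVP, 74.2 kcal/mol at M06-2X/def2-TZVP and 73.9 kcal/mol at ωB97M-V/def2-TZVP. The blind forecast of 66.0 kcal/mol for the barrier in electronic energy above the minimum at the reactant end of the path at ωB97M-V/def2-TZVP//B3LYP-D3(BJ)/def2-SVP in the gas phase lies 7.9 kcal/mol under the calculated value. At this level the barrier lies further above the reaction energy than the forecaster expected.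

How long is the bond from C8 to the leaving methyl group at the saddle point? The path starts with C8-C7 at 1.54 Å at the reactant end of the path and reaches C8-C7 at 2.44 Å at the transition state. The forecast of 2.15 Å for C8-C7 is 0.29 Å shorter than the calculated value.

What of the hydrogen on its way from N3 to C7? The nitrogen side has N3-H3 at 1.02 Å at the reactant end of the path and then N3-H3 at 1.28 Å at the transition state. The forecast of 1.35 Å for N3-H3 is 0.07 Å longer than the calculated value and counts as a hit. The carbon side of that same hydrogen has C7-H3 at 1.42 Å and finishes with C7-H3 at 1.10 Å at the product end of the path.

What do the bonds look like when lengths are set aside? For this question, by bond order is meant the Wiberg bond order in the IAO basis, by charge the IAO charge, at B3LYP-D3(BJ)/def2-SVP. The saddle point has a C7-H3 bond order of 0.46 at the transition state, a C8-C7 bond order of 0.33 and an N3-H3 bond order of 0.48. Beside these three stands the bond between C8 and N1, with a C8-N1 bond order of 1.33.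

Where does the charge sit on the atoms that trade the hydrogen? The carbon of the leaving methyl group has a charge of -0.40 e on C7 at the reactant end of the path and then a charge of -0.60 e on C7 at the transition state. The nitrogen that gives up the hydrogen has a charge of -0.15 e on N3 at the reactant end of the path and then a charge of -0.19 e on N3 at the transition state. The hydrogen itself has a charge of 0.23 e on H3 at the reactant end of the path and then a charge of 0.18 e on H3 at the transition state.

Which motion carries the system across the saddle point? The optimised structure has a single imaginary frequency of 1447i cm-1. Of that motion, C7-H3 makes up 52% of the stretching of the three forming and breaking bonds in the imaginary mode, and N3-H3 makes up 48% of the stretching of the three forming and breaking bonds in the imaginary mode. The third bond completes the account: C8-C7 makes up 0% of the stretching of the three forming and breaking bonds in the imaginary mode.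

How many stages does the path have? Along the path the bonds change in one stage.

Where, then, does the saddle point stand between the two ends? C7-H3 stands at 48% of its change in bond order at the transition state, and N3-H3 stands at 47% of its change in bond order. C8-C7 stands at 67% of its change in bond order. On average the three forming and breaking bonds stand at 54% of their change in bond order, with a synchronicity of 0.88 at the transition state. The blind forecast that the transition state would be late does not hold: this is a central transition state.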